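`C/[N:8]=[N+:6](\C)[N-:3]C(=O)C(F)(F)F.COC[C:4]#[CH:7]>>COC[C:4]1=[CH:7][N:8](C)[N:6](C)[N:3]1C(=O)C(F)(F)F`

`C/[N:8]=[N+:6](\C)[N-:3]C(=O)C(F)(F)F.CC(C)[C:4]#[CH:7]>>CC(C)[C:4]1=[CH:7][N:8](C)[N:6](C)[N:3]1C(=O)C(F)(F)F`

The two reactions drawn here belong to one class: read from left to right, each is a 1,3-dipolar cycloaddition of an azimine to an alkyne.

Common to the methoxymethyl member and the isopropyl member is the azimine, a chain of three nitrogens, N8, N6 and N3. N8 carries a methyl group and is drawn double-bonded to N6; N6 carries a second methyl group and the formal positive charge; N3 carries a trifluoroacetyl group and the formal negative charge. Common as well is the terminal alkyne unit: C7 bears a hydrogen and is triply bonded to C4, and C4 bears the substituent. In both reactions two bonds form: N8-C7 joins one end of the nitrogen chain to the hydrogen-bearing alkyne carbon, and N3-C4 joins the other end to the substituted alkyne carbon. No bond is drawn as breaking. N8-N6 drops to a single bond, and C7-C4 drops to a double bond. The one group that is changed stands on C4, an atom that gains a bond. In the methoxymethyl member, C4 carries a methylene linked through an ether oxygen to a methyl group; in the isopropyl member, C4 carries a carbon with one hydrogen and two methyl groups. Each product is a neutral five-membered ring of C4, C7, N8, N6 and N3, with methyl groups on N8 and N6, the trifluoroacetyl group on N3, a hydrogen on C7 and the changed group on C4.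

Both levels use one set of geometries, optimised at B3LYP-D3(BJ)/def2-SVP; for either member a barrier is the height above the separated molecules; the numbers compared are electronic energies in the gas phase; at 1.0 kcal/mol or less a gap counts as too close to call.

The methoxymethyl member comes to a barrier of 3.5 kcal/mol at B3LYP-D3(BJ)/def2-SVP, the isopropyl member to one of 4.4 kcal/mol, a gap of 0.9 kcal/mol: too close to call.

At ωB97M-V/def2-TZVP the barrier is 10.1 kcal/mol for the methoxymethyl member and 11.3 kcal/mol for the isopropyl member; between the two lies a gap of 1.2 kcal/mol, the methoxymethyl member being the lower.

From B3LYP-D3(BJ)/def2-SVP to ωB97M-V/def2-TZVP the methoxymethyl member's barrier moves by +6.6 kcal/mol and the isopropyl member's by +6.9 kcal/mol; with its sign, as the isopropyl member's barrier less the methoxymethyl member's, the gap reads +0.9 kcal/mol and then +1.2 kcal/mol: a move of 0.3 kcal/mol.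

For the 354 pairs counted in this class, which 297 reactions make up, 6.0 kcal/mol is the median size of a barrier's move and 0.5 kcal/mol that of a gap's; eight of ten gaps move by 1.6 kcal/mol or less; of the 213 pairs whose gap is called at B3LYP-D3(BJ)/def2-SVP, the order at ωB97M-V/def2-TZVP is the same in 187, the reverse in 1 and too close to call in 25; the class's count takes in this pair too.

With a further pair of the class in view, take the gap at B3LYP-D3(BJ)/def2-SVP as the estimate of the gap at ωB97M-V/def2-TZVP, usually to within 1.6 kcal/mol; a barrier by itself moves by 6.0 kcal/mol in the median, at least twice as far as a gap (0.5 kcal/mol); what is counted is what the change of level does to a pair's gap, not the error of either level.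

With 0.3 kcal/mol, the move of this pair's gap lies within the allowance of 1.6 kcal/mol; at B3LYP-D3(BJ)/def2-SVP the two are too close to call; at ωB97M-V/def2-TZVP the methoxymethyl member has the lower barrier.

How often such an estimate holds was counted on some computed cases of the class; for further cases it may hold less often.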